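Take the ring of six reacting atoms at the saddle point of this step, `CO[c:8]1[cH:4][cH:9]o[cH:1]1.CCC/[CH:5]=[N:6]/C>>CCC[C@@H:5]1[C@@H:1]2O[C@@H:9]([CH:4]=[C:8]2OC)[N:6]1C`: C1, C8, C4, C9, N6 and C5. The step drawn here, read from left to right, is a hetero-Diels-Alder reaction of a diene with a heterodienophile. The transition state here is exo.

What can you read off the drawing? In `CO[c:8]1[cH:4][cH:9]o[cH:1]1`, C1 and C9 are the two carbons joined to the ring oxygen, and the methoxy group stands on C8. In `CCC/[CH:5]=[N:6]/C`, C5 carries the propyl group and N6 the methyl group. Which bonds must form? Two bonds form, C1-C5 and C9-N6. In the product, C5-N6 drops to a single bond, C1-C8 drops to a single bond, and C4-C9 drops to a single bond, while C8-C4 rises to a double bond.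

So how high is the saddle point, and how far does that number differ from level to level? Those are the two open questions for you today. The saddle point and the minima on both sides were optimised at B3LYP-D3(BJ)/def2-SVP, and every other level you meet below is a single point on those geometries. Here the level is B3LYP-D3(BJ)/def2-SVP in the gas phase, energies are told in electronic energy and a barrier is measured from the separated molecules, save where something else is named.

The calculation gives a barrier of 22.6 kcal/mol in electronic energy above the separated molecules at B3LYP-D3(BJ)/def2-SVP in the gas phase. The step as a whole comes out with a -4.3 kcal/mol reaction energy in electronic energy between the separate, relaxed molecules of the two sides at B3LYP-D3(BJ)/def2-SVP in the gas phase. And the dispersion term, what does it do to the barrier? At B3LYP-D3(BJ)/def2-SVP, in electronic energy, the D3(BJ) dispersion term lowers the barrier, counted from the separated molecules, by 8.7 kcal/mol.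

Now the single points, one name after another. Next comes a barrier of 31.3 kcal/mol in electronic energy above the separated molecules at B3LYP/def2-SVP//B3LYP-D3(BJ)/def2-SVP in the gas phase. Beside it stands a 4.3 kcal/mol reaction energy in electronic energy between the separate, relaxed molecules of the two sides at B3LYP/def2-SVP//B3LYP-D3(BJ)/def2-SVP in the gas phase.

Keep the basis set and turn to another functional. What do you find? Here you meet a barrier of 23.8 kcal/mol in electronic energy above the separated molecules at ωB97X-D/def2-SVP//B3LYP-D3(BJ)/def2-SVP in the gas phase. Beside it stands a -10.7 kcal/mol reaction energy in electronic energy between the separate, relaxed molecules of the two sides at ωB97X-D/def2-SVP//B3LYP-D3(BJ)/def2-SVP in the gas phase. From B3LYP-D3(BJ)/def2-SVP to ωB97X-D/def2-SVP//B3LYP-D3(BJ)/def2-SVP the barrier, counted from the separated molecules, rises by 1.2 kcal/mol; both barriers are in electronic energy in the gas phase.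

Two levels remain, and each brings another basis set as well. One of them yields a barrier of 25.7 kcal/mol in electronic energy above the separated molecules at M06-2X/def2-TZVP//B3LYP-D3(BJ)/def2-SVP in the gas phase. Its partner for the whole step is a -5.9 kcal/mol reaction energy in electronic energy between the separate, relaxed molecules of the two sides at M06-2X/def2-TZVP//B3LYP-D3(BJ)/def2-SVP in the gas phase. From B3LYP-D3(BJ)/def2-SVP to M06-2X/def2-TZVP//B3LYP-D3(BJ)/def2-SVP the barrier, counted from the separated molecules, rises by 3.1 kcal/mol; both barriers are in electronic energy in the gas phase.

And the last one? It yields a barrier of 21.7 kcal/mol in electronic energy above the separated molecules at PBE0-D3(BJ)/def2-TZVP//B3LYP-D3(BJ)/def2-SVP in the gas phase. Its partner for the whole step is a -9.6 kcal/mol reaction energy in electronic energy between the separate, relaxed molecules of the two sides at PBE0-D3(BJ)/def2-TZVP//B3LYP-D3(BJ)/def2-SVP in the gas phase. From B3LYP-D3(BJ)/def2-SVP to PBE0-D3(BJ)/def2-TZVP//B3LYP-D3(BJ)/def2-SVP the barrier, counted from the separated molecules, moves by 0.9 kcal/mol: the two values count as about the same; both barriers are in electronic energy in the gas phase.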